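Bonds to sort out in `[cH:10]1[cH:5][n:3][n:2][cH:7][n:9]1.C1CC1[CH:6]=[CH2:1]>>C1CC1[C@H:6]1[C@H:7]2[N:2]=[N:3][C@H:5]([CH:10]=[N:9]2)[CH2:1]1`: two form, C5-C1 and C7-C6, and nothing drawn breaks outright. C1-C6 drops to a single bond. N3-N2 and C10-N9 each rise to a double bond. C5-N3, N2-C7, C10-C5 and C7-N9 each drop to a single bond.

The step drawn here, read from left to right, is a Diels-Alder reaction of an azine with an alkene.

In the six-membered ring of `[cH:10]1[cH:5][n:3][n:2][cH:7][n:9]1`, C5 and C7 stand across from each other, and these two carbons take up C1 and C6 of `[CH2:1]=[CH:6]C1CC1`. The cyclopropane ring stays as drawn, attached at C6.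

The saddle point and the minima on both sides were optimised at B3LYP-D3(BJ)/def2-SVP, and every other level here is a single point on those geometries. Open for now: how high is the barrier, what is the reaction energy, and how far do the two numbers differ from level to level?

Energies are given in electronic energy at B3LYP-D3(BJ)/def2-SVP in the gas phase, unless something else is named, and a barrier is counted from the separated molecules. In the calculation, the climb to the saddle point comes out as a 16.2 kcal/mol barrier in electronic energy above the separated molecules at B3LYP-D3(BJ)/def2-SVP in the gas phase. For the whole step there is a -15.5 kcal/mol reaction energy in electronic energy between the separate, relaxed molecules of the two sides at B3LYP-D3(BJ)/def2-SVP in the gas phase.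

And the dispersion term, what is its share of that barrier? At B3LYP-D3(BJ)/def2-SVP, in electronic energy, the D3(BJ) dispersion term lowers the barrier, counted from the separated molecules, by 9.1 kcal/mol.

On to B3LYP/def2-SVP, same geometries. The climb on those geometries is a 25.3 kcal/mol barrier in electronic energy above the separated molecules at B3LYP/def2-SVP//B3LYP-D3(BJ)/def2-SVP in the gas phase. For the whole step it has a -7.2 kcal/mol reaction energy in electronic energy between the separate, relaxed molecules of the two sides at B3LYP/def2-SVP//B3LYP-D3(BJ)/def2-SVP in the gas phase.

Now a change of basis set, to B3LYP/6-31G(d). Here the climb is a 24.5 kcal/mol barrier in electronic energy above the separated molecules at B3LYP/6-31G(d)//B3LYP-D3(BJ)/def2-SVP in the gas phase. The whole step comes to a -8.5 kcal/mol reaction energy in electronic energy between the separate, relaxed molecules of the two sides at B3LYP/6-31G(d)//B3LYP-D3(BJ)/def2-SVP in the gas phase. Set against B3LYP-D3(BJ)/def2-SVP, B3LYP/6-31G(d)//B3LYP-D3(BJ)/def2-SVP raises the barrier, counted from the separated molecules, by 8.3 kcal/mol, both in electronic energy in the gas phase.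

Next name on my list: M06-2X/6-31G(d). The saddle point now stands at a 15.7 kcal/mol barrier in electronic energy above the separated molecules at M06-2X/6-31G(d)//B3LYP-D3(BJ)/def2-SVP in the gas phase. Across the step I note a -22.1 kcal/mol reaction energy in electronic energy between the separate, relaxed molecules of the two sides at M06-2X/6-31G(d)//B3LYP-D3(BJ)/def2-SVP in the gas phase. Set against B3LYP-D3(BJ)/def2-SVP, M06-2X/6-31G(d)//B3LYP-D3(BJ)/def2-SVP moves the barrier, counted from the separated molecules, by 0.5 kcal/mol, which counts as about the same, both in electronic energy in the gas phase.

Then the other basis set for that method, M06-2X/6-311+G(d,p). On those geometries the climb comes to a 16.9 kcal/mol barrier in electronic energy above the separated molecules at M06-2X/6-311+G(d,p)//B3LYP-D3(BJ)/def2-SVP in the gas phase. For the step as a whole, write down a -19.5 kcal/mol reaction energy in electronic energy between the separate, relaxed molecules of the two sides at M06-2X/6-311+G(d,p)//B3LYP-D3(BJ)/def2-SVP in the gas phase. Set against B3LYP-D3(BJ)/def2-SVP, M06-2X/6-311+G(d,p)//B3LYP-D3(BJ)/def2-SVP moves the barrier, counted from the separated molecules, by 0.8 kcal/mol, which counts as about the same, both in electronic energy in the gas phase.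

One level remains. On the same geometries its climb is an 18.6 kcal/mol barrier in electronic energy above the separated molecules at ωB97X-D/def2-SVP//B3LYP-D3(BJ)/def2-SVP in the gas phase. Its entry for the whole step is a -21.5 kcal/mol reaction energy in electronic energy between the separate, relaxed molecules of the two sides at ωB97X-D/def2-SVP//B3LYP-D3(BJ)/def2-SVP in the gas phase. Set against B3LYP-D3(BJ)/def2-SVP, ωB97X-D/def2-SVP//B3LYP-D3(BJ)/def2-SVP raises the barrier, counted from the separated molecules, by 2.4 kcal/mol, both in electronic energy in the gas phase.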